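Student: For `C[C:6]1(N)[CH2:2]C[CH:9]1[OH:5]>>C[C:6](N)([OH:5])[CH:9]1C[CH2:2]1`, what barrier does the calculation give at two levels of theory, and what do I allow for on a next step of this kind?

Tutor: C9-C2 forms and C6-O5 forms, while C6-C2 breaks and C9-O5 breaks. A class here gathers steps in which the same bonds change; in this step a carbon-carbon bond forms, a carbon-oxygen bond forms, a carbon-carbon bond breaks and a carbon-oxygen bond breaks; its fellow members are steps that start from one molecule, from two public data sets, recomputed here. For the class it counts which bonds change and which of them share an atom, nothing else in the molecule; no member has more than 10 non-hydrogen atoms.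

The reactant is a cyclobutane: its four ring carbons are C6, C2, an unlabelled methylene carbon and C9, in that order, with C9 bonded in turn to C6. C6 carries a methyl group and an amino group, and it has no hydrogen. C2 is a methylene carbon with two hydrogens. C9 carries one hydrogen and a hydroxyl group, whose oxygen is O5. O5 stands on one ring neighbour of C6, and C2 is the other ring neighbour of C6. At the saddle point the reacting atoms form a ring of four atoms. The product has a new cyclopropane ring, made of C9, C2 and the unlabelled methylene carbon. C6 now stands outside that ring, attached to C9, and bears O5 beside its methyl group and amino group.

Barriers from the minimum at the reactant end of the path, in electronic energy, in the gas phase, on geometries optimised at B3LYP-D3(BJ)/def2-SVP. From B3LYP-D3(BJ)/def2-SVP to ωB97M-V/def2-TZVP this step's barrier goes from 81.3 kcal/mol to 85.1 kcal/mol: by +3.8 kcal/mol. That move has a median of +4.9 kcal/mol in its class (95 steps computed alike) and runs from +1.5 kcal/mol to +8.1 kcal/mol in eight of ten: this step lies inside that span. An estimate for a next step of the class computed alike: its barrier at B3LYP-D3(BJ)/def2-SVP and the class's median on top, 3.4 kcal/mol either way, for the barrier at ωB97M-V/def2-TZVP; eight of ten or more of the counted steps bear that out. For this step the sum of 81.3 kcal/mol and the median is 86.2 kcal/mol; the barrier at ωB97M-V/def2-TZVP is 85.1 kcal/mol, 1.1 kcal/mol away, within the allowance; without the median the distance is 3.8 kcal/mol. This step is one of the 95 steps counted.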